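`O=[S:5]1(=O)[CH2:4][CH:6]=[CH:2][C@H:9]1Br`

Every member carries the same five-membered ring: the sulfone sulfur S5, with its two oxygens, is bound to the methylene carbon C4 and to C9, and C4 is joined through C6 and C2 to C9, with a double bond between C6 and C2. Besides one hydrogen, C9 bears the group that varies. That group therefore sits on a carbon bound to S5, next to C2. The atom that it binds to C9 is bromine in the bromo member, oxygen in the phenoxy member, fluorine in the fluoro member, and a ring carbon in the 3-chlorophenyl and 3-fluorophenyl members. The bromo and fluoro members form a pair with a halogen on C9, and the two aryl members form a pair with the halogen at the meta position of the ring. The phenoxy member stands alone, its oxygen carrying a phenyl ring.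

For the bromo member the change is `O=[S:5]1(=O)[CH2:4][CH:6]=[CH:2][C@H:9]1Br>>O=[S:5]=O.Br/[CH:9]=[CH:2]\[CH:6]=[CH2:4]`. In every member C4-S5 and C9-S5 break. C4-C6 rises to a double bond, C2-C9 rises to a double bond, and C6-C2 drops to a single bond. The departing molecule is `O=S=O`. The group on C9 stays there, at one end of the new diene chain of C9, C2, C6 and C4.

What would a forecast from these drawings alone say? The forecaster reasoned that two effects would decide the barrier. One would be how well the group on C9 stabilizes the character developing there as the C9-S5 bond stretches. The other would be the penalty the group pays for rotating inward. The forecaster expected that the two aryl groups would give the lowest barriers through conjugation with the developing diene. It reasoned that chlorine would help slightly better than fluorine, which would put the 3-chlorophenyl member marginally below the 3-fluorophenyl member. The forecaster expected the bromo member next, with lone pairs that would weaken the C9-S5 bond. It argued that the phenoxy member would stand above that, with an electronegative oxygen whose lone pair should resist turning inward. It expected that the fluoro member would give the highest barrier of the five, with the strongest penalty of all for turning its lone pair inward.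

Now the calculation. What follows is electronic energy at ωB97M-V/def2-TZVP on geometries from B3LYP-D3(BJ)/def2-SVP in the gas phase wherever nothing else is named, with each barrier counted from the reactant at its lowest located minimum. The blind forecast that the barriers would rise in the order the 3-chlorophenyl member, the 3-fluorophenyl member, the bromo member, the phenoxy member and the fluoro member does not hold: in rising order of the barrier in electronic energy above the reactant at its lowest located minimum at ωB97M-V/def2-TZVP//B3LYP-D3(BJ)/def2-SVP in the gas phase: the phenoxy member, 29.9 kcal/mol; the fluoro member, 31.9 kcal/mol; the 3-chlorophenyl member, 34.5 kcal/mol, and the 3-fluorophenyl member, 34.7 kcal/mol, about the same; the bromo member, 36.3 kcal/mol. The members span a range of 6.4 kcal/mol between the lowest and the highest value of the barrier in electronic energy above the reactant at its lowest located minimum at ωB97M-V/def2-TZVP//B3LYP-D3(BJ)/def2-SVP in the gas phase in the series. The energies of the geometry optimisation span a range of 4.6 kcal/mol between the lowest and the highest value of the barrier in electronic energy above the reactant at its lowest located minimum at B3LYP-D3(BJ)/def2-SVP in the gas phase in the series.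

Next, the bonds at the saddle point. Bond orders are Wiberg bond orders in the IAO basis, at B3LYP-D3(BJ)/def2-SVP. The transition state is central in all five members. How evenly do the two breaking bonds change? In rising order of the synchronicity at the transition state: the phenoxy member, 0.77; the 3-fluorophenyl member, 0.84, and the 3-chlorophenyl member, 0.85, about the same; the fluoro member, 0.94, and the bromo member, 0.98, about the same. At the transition state of the bromo member, C9-S5 and C4-S5 are about equally far along.

What of C9-S5 alone? In rising order of the share of its change in bond order that C9-S5 has made at the transition state: the fluoro member, 54%, and the bromo member, 56%, and the phenoxy member, 58%, about the same; the 3-chlorophenyl member, 65%, and the 3-fluorophenyl member, 66%, about the same.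

The remaining bond is C4-S5, member by member. C4-S5 has made 54% of its change in bond order at the transition state of the bromo member, and C4-S5 has made 37% of its change in bond order at the transition state of the phenoxy member. C4-S5 has made 47% of its change in bond order at the transition state of the fluoro member, and C4-S5 has made 49% of its change in bond order at the transition state of the 3-chlorophenyl member. C4-S5 has made 48% of its change in bond order at the transition state of the 3-fluorophenyl member.

Does the share of C4-S5 go along with the barrier here?

Among the five members, in every pair that differs in both, the lower barrier in electronic energy above the reactant at its lowest located minimum at ωB97M-V/def2-TZVP//B3LYP-D3(BJ)/def2-SVP in the gas phase goes with the smaller share of its change in bond order that C4-S5 has made at the transition state; in three further pairs the barrier differs though that share does not.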